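In the reaction `[CH:6]#[CH:4].c1ccc2c(c1)O[B:7]([Br:2])O2>>c1ccc2c(c1)O[B:7](/[CH:6]=[CH:4]\[Br:2])O2`, one hydrogen and no other group sits on each of the two carbons of the triple bond, C6 and C4. The second molecule, a bromoborane, has its boron B7 bonded to the bromine Br2 and to two oxygens. Those oxygens stand on adjacent carbons of a benzene ring, and with B7 and these two carbons they close a five-membered ring fused to the benzene ring. The step drawn here, read from left to right, is a haloboration of an alkyne, boron and the halogen adding to one side over four centres. Two molecules enter and one leaves, and every atom of both appears in that single product. Both ends of the triple bond are reacting atoms: C6 is the carbon that meets boron, and C4 is the carbon that meets bromine. Two bonds form and one breaks. C6-B7 is the new bond between carbon and boron, and C4-Br2 is the new bond between carbon and bromine. B7-Br2 breaks, which takes the bromine off boron. C6-C4 drops to a double bond. In the product, an alkene, C6 bears boron and one hydrogen, C4 bears bromine and one hydrogen, and boron and bromine stand on the same side of the double bond. Both barriers count from the separated molecules, at B3LYP-D3(BJ)/def2-SVP, with geometries and harmonic frequencies of that level, as ideal gases at 298.15 K and 1 atm each; in this class two molecules meet at the saddle point. Three terms lead from the electronic barrier to the free energy of activation: zero-point energy, thermal enthalpy, and minus the temperature times the entropy, each as a change. This step has an electronic barrier of 23.4 kcal/mol; in free energy it stands at 33.1 kcal/mol: a correction of +9.7 kcal/mol. By itself the entropy term is +10.3 kcal/mol: two molecules that moved freely are one unit at the saddle point, and that motion is now vibration. 59 steps counted for the class: a median correction of +12.3 kcal/mol, four in five between +10.4 kcal/mol and +13.9 kcal/mol; this step's correction lies under that range. A margin of 1.9 kcal/mol around the electronic barrier plus 12.3 kcal/mol took in at least four in five of these steps: keep it for a further step. 23.4 kcal/mol plus 12.3 kcal/mol makes 35.7 kcal/mol; computed: 33.1 kcal/mol; the gap, 2.6 kcal/mol, lies outside the margin.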